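I start with the groups next to the metal. `[Pd:3]([C@@H:1]([CH2:4]c1c(O[C@@H](CCn2cncc2)c2ccc(C)cc2)c(ccc1)Cl)C(OC)=O)([Br:6])<-[P:5](c1ccccc1)(c1ccccc1)c1ccccc1>>[PdH:3]<-1([Br:6])(<-[CH:4](c2c(c(Cl)ccc2)O[C@H](c2ccc(cc2)C)CCn2ccnc2)=[CH:1]1C(OC)=O)<-[P:5](c1ccccc1)(c1ccccc1)c1ccccc1` In the starting complex Pd3 carries triphenylphosphine and bromide. The third neighbour is C1, which carries a methyl ester. Beside it, C4 carries an aryl ring with an ether and a chlorine on it. I follow that ether oxygen out to a carbon holding a methylphenyl ring and a chain that ends in imidazole. The source of energies and structures is OrbMol v2, a neural network potential. What does the line drawing leave out? At the start H4 and C4 are held by Pd3 in an agostic contact that is not drawn. In kind, the step is a beta-hydride elimination at palladium. I track the hydrogen first. As drawn, Pd3-H4 forms, and C4-H4 breaks; C4 joins Pd3 as part of the bound alkene.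

The forecaster was given the drawing, the type of step and a note on the start, with no number. It reasoned that the site for the hydrogen was already open and no ligand had to leave, so the step was only a slide of H4 from C4 onto the metal and the barrier had to be small. It judged that the strong donor opposite C1 weakened the bond from the metal to C1, and that bromide, a weak donor, offered the arriving hydride a comfortable place. It took the neutral metal centre to be less electrophilic than a cationic one, which left the agostic bond moderate and the barrier not vanishingly small. It counted the ester on C1 as a little cost, and the aryl on C4 as a help to the developing alkene. It thought the ortho ether and meta chloride pushed slightly toward the product, while the remote imidazole arm mattered little. It placed the saddle fairly late, with the hydrogen largely transferred while the alkene was still forming.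

Now the calculation, and I begin with the bond that breaks. At the start C4-H4 is 1.23 Å, at the transition state 1.67 Å. For C4-H4 at the transition state the guess was 1.48 Å, 0.19 Å too short. Next comes the bond that forms. At the transition state Pd3-H4 is 1.55 Å, at the end 1.53 Å. The guess for Pd3-H4 in the transition structure, 1.62 Å, was 0.07 Å too long. Then I check the carbons. Pd3-C4 passes from 2.26 Å at the start to 2.24 Å in the transition state. At the start Pd3-C1 is 2.05 Å, at the transition state 2.15 Å, at the end 2.27 Å. C1-C4 is 1.47 Å at the start, 1.41 Å at the saddle and 1.36 Å at the end. I look at the ligands that stay on the metal. Pd3-P5 is 2.34 Å at the start, 2.29 Å at the saddle and 2.25 Å at the end. Pd3-Br6 stands at 2.48 Å at the saddle, against 2.44 Å at the start and 2.54 Å at the end. On Pd3, C1 lies opposite P5 at the start and the former H4 opposite Br6 at the end, and no rearranged form was calculated. At the end the two groups on the bound alkene stand on opposite sides of the double bond.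

OrbMol v2 approximates ωB97M-V/def2-TZVPD; a small network taught at this level on similar steps corrected its electronic energies. I turn to the energies. Numbers mean gas-phase electronic energy, measured from the starting minimum. I read a barrier that comes to 2.2 kcal/mol. The barrier is that of a single starting conformer. On the barrier the forecaster offered 6.5 kcal/mol, which is 4.3 kcal/mol too high. The end lies at 0.0 kcal/mol against the start, which counts as level. In one direction, forward or back, the barrier is near the error of the method. Electronic energies contain no zero-point energy, and a hydrogen moves in this step. The remaining steps of the cycle were left out.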